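Across `NS(=O)(=O)c1c[c:8]c(N(C(=O)CSc2nnc(C)n2-c2c3ccccc3ccc2)C[CH:2]=[CH2:3])c(Cl)c1>>c1ccc2ccccc2c1-n1c(nnc1SCC(N1C[C@H:2]([c:8]2cc(S(=O)(=O)N)cc(c21)Cl)[CH2:3])=O)C`, one bond has to be made, C2-C8, and none has to be broken. C3-C2 falls to a single bond.

Read left to right, the step is a five-membered ring closure by an aryl radical onto an allyl group.

What surrounds the reacting atoms? In the reactant, C8 is the benzene ring carbon that carries the unpaired electron. One ring neighbour of C8 bears the amide nitrogen. The other is a ring carbon with a hydrogen, and beyond it stands the carbon with the sulfonamide group. The chlorine sits on the second ring carbon beside the nitrogen-bearing one.

C2 is the inner carbon of the allyl group, tied through a methylene group to that same amide nitrogen, and C3 is the terminal carbon. In the product, the unpaired electron sits on C3, outside the new ring.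

How close do C2 and C8 come at the saddle point, and how long is the carbon-carbon bond of the allyl group there? The transition state has C2-C8 at 2.32 Å in the transition state and C3-C2 at 1.35 Å in the transition structure.

What are the lengths on either side of it? For the double bond as drawn, the computation finds C3-C2 measuring 1.32 Å at the start of the path. The ring-closed structure shows a C2-C8 distance of 1.52 Å at the path's product end, beside C3-C2 of length 1.49 Å in the path's last minimum.

How high is the climb, and where does the step finish? For the energies, the scale is gas-phase free energy (298 K and 1 atm, low modes after Grimme), from the starting minimum. The source of the geometries and energies is OrbMol v2, a neural network potential.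

The ring closure comes out with a barrier of 5.3 kcal/mol. For the whole step, the computation finds a reaction energy of -31.3 kcal/mol, from the first minimum to the last. The path began from a single initial conformer. The potential stands in for ωB97M-V in def2-TZVPD.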